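Let me look at the drawing. `Nc1c2c(sc1C(OCC)=O)nc(nc2-[c:2]1[cH:7][c:4](OC)ccc1)SC.[CH3:6]>>c12sc(c(c1c([C:2]1[C@H:7]([C:4](OC)=CC=C1)[CH3:6])nc(SC)n2)N)C(OCC)=O` The forecaster thought that C7 would change from a flat ring carbon into a tetrahedral one bearing a hydrogen and the new methyl group.

In kind, the step is an attack of a small carbon radical on a carbon of a six-membered aromatic ring.

I fix the drawn facts now. C7 carries a hydrogen and sits between C2 and C4 in a six-membered ring. C2 is bonded to the fused two-ring system with the ester and amino groups. C4 carries the methoxy group. C6 is the carbon of the methyl radical. C7-C6 is the one new bond. No bond breaks as drawn. In the drawn product C2 is the radical centre.

Now I follow the forecaster's reasoning. The forecaster reasoned that the step would cost the ring its special stability but gain a carbon-carbon sigma bond. It expected an exothermic step with a modest electronic barrier. It expected a transition state resembling the reactants. It expected the unpaired electron of the adduct to be shared over C2, C4 and the ring carbon para to C7. The forecaster judged this pattern favourable. It reasoned that the heteroaryl system on C2 and the methoxy oxygen on C4 would both help. It concluded that the electronic barrier should lie somewhat below that for plain benzene. The forecaster argued that two species joining into one would lose translational and rotational entropy. That loss should come on top of the electronic barrier. The forecaster inferred that the forming C7-C6 bond should be long at this transition state.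

I write that down and turn to the calculation. One note before any energy: gas-phase free energy (low modes treated after Grimme, at 298 K and 1 atm) is meant, measured from the isolated molecules. OrbMol v2 (a neural network potential) provided structures and energies.

I take the overall energy of the step next. The step comes with a reaction energy of -5.5 kcal/mol, between the isolated, relaxed molecules of both sides.

How high is the climb? The step faces an 18.1 kcal/mol barrier. The blind forecast of 17.5 kcal/mol for the barrier lay 0.6 kcal/mol too low. The path began from a single initial conformer.

Now the geometry. What do the two ring bonds at C7 look like? I begin with C2-C7 at 1.38 Å at the reactant end of the path, beside a C4-C7 distance of 1.39 Å at the reactant end of the path. Then comes C2-C7 at 1.41 Å at the saddle, with C4-C7 of length 1.42 Å at the saddle. Next I note C2-C7 measuring 1.51 Å in the path's last minimum, with C4-C7 at 1.50 Å at the path's end.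

One bond remains, the new one. I note C7-C6 of length 1.55 Å at the product end of the path. The last number I want is C7-C6 at 2.20 Å at the transition state. The forecast of 2.30 Å for C7-C6 proved 0.10 Å too long. The potential was trained to match ωB97M-V in def2-TZVPD. To match DFT on like steps, the energy of the separated reactants was raised by four tenths of a kcal/mol.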